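In `[CH:8]#[N+:1][CH2-:7].C/[CH:9]=[CH:3]/C(F)(F)F>>C[C@H:9]1[CH2:7][N:1]=[CH:8][C@@H:3]1C(F)(F)F` two bonds have to be made, C8-C3 and C7-C9, and none has to be broken outright: C3-C9 drops to a single bond and remains as an edge of the new ring. The left-hand molecule, `[CH:8]#[N+:1][CH2-:7]`, is a chain of three heavy atoms. C8 carries one hydrogen and a triple bond to the central nitrogen N1, which bears the formal positive charge, and C7 is a methylene end with the formal negative charge. The right-hand molecule, `C/[CH:9]=[CH:3]/C(F)(F)F`, is an alkene drawn trans, with a methyl group on C9 and a trifluoromethyl group on C3. The pairing drawn ties the end C8 to C3 and the methylene end C7 to C9. Each alkene carbon takes one new carbon neighbour and each end of the chain takes one as well, so the two molecules are joined at both ends.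

The product `C[C@H:9]1[CH2:7][N:1]=[CH:8][C@@H:3]1C(F)(F)F` holds a five-membered ring with one nitrogen. Going round it from N1, one meets C7, C9, C3 and C8, and then N1 again. The triple bond of the left-hand molecule appears as a double bond in the ring, and the formal charges are gone as drawn. C9 and C3 are the two stereocentres of the product as drawn. Every atom of both molecules ends up in the product, and nothing is expelled. The calculation treats all this as a single step, with one saddle point between the complex of the two molecules and the ring. The height of that saddle point is the question here.

Energies are electronic, at B3LYP-D3(BJ)/def2-SVP; the barrier is counted from the complex of the two partners; each number in a solvent rests on single points at the gas-phase geometries and is set against the gas phase; 0.5 kcal/mol or less counts as about the same. For this ring closure the calculation finds a barrier of 8.4 kcal/mol in the gas phase. Acetonitrile raises the barrier by 0.1 kcal/mol in the conductor-like model and raises it by 0.2 kcal/mol in SMD: both count as about the same as in the gas phase. C3 keeps its trifluoromethyl group and C9 its methyl group on both sides of the arrow. Toluene raises the barrier by 0.1 kcal/mol in the conductor-like model and leaves it unchanged to the tenth of a kcal/mol in SMD: both count as about the same as in the gas phase. Acetonitrile and toluene leave the barrier about where the other does, 0.0 kcal/mol apart, both in the conductor-like model. C8 keeps its one hydrogen as drawn, and C7 its two. By charge is meant the IAO charge. The labelled atoms are C8, N1 and C7 of the three-atom chain and C9 and C3 of the alkene, and at them C8-C3 and C7-C9 form while C3-C9 drops to a single bond. At the transition state the labelled atoms bear about as much charge, signs aside, as at the reactant end of the path. Take 100 steps computed alike whose labelled atoms bear about as much charge, signs aside, at the transition state: acetonitrile in the conductor-like model lowers the barrier in 51 of them, leaves it about the same in 33 and raises it in 16; this step is among the 33 with about the same barrier; in SMD acetonitrile leaves this step's barrier about the same.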